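What can be read off `C[C@H:2]1[CH:8]=[C:6](C(F)F)[CH2:3][N:5]=[N:4]1` before any calculation? It is a six-membered ring in which N4 and N5 stand side by side, joined by a double bond. C2 is attached to N4, carries a methyl group and one hydrogen, and is a stereocentre. C3 is attached to N5 and is a plain methylene. C6, the neighbour of C3, carries the difluoromethyl group, and a double bond joins C6 to C8. C8 is bonded to C2, and the ring is complete. Of the two carbons that hold nitrogen, C2 alone bears a group other than hydrogen, while the difluoromethyl group stands on the carbon next to C3 and C8.

What has to change? Two bonds break, C2-N4 and C3-N5. C2-C8 rises to a double bond, C6-C3 rises to a double bond, and C8-C6 drops to a single bond. N5-N4 ends as the triple bond of dinitrogen. The four carbons stay behind as a diene.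

Where, then, is the fork? The list of bonds is the same on both paths, and what differs is the arrangement at the C2-C8 double bond of the product. The Z-alkene path leads to `C=C(/C=C\C)C(F)F`, the E-alkene path to `C=C(/C=C/C)C(F)F`, and each releases dinitrogen.

What could tell the two apart from the drawing alone? The forecaster reasoned that the methyl group on C2 would decide the matter. The forecaster reasoned that an outward methyl would give the E-alkene and an inward methyl the Z-alkene. The forecaster pictured the inward methyl ending up close to C3 and, mistakenly, to the difluoromethyl group on C6, which points away from that methyl while the ring opens. From that picture the forecaster argued that the difluoromethyl group should sharpen the preference for the outward methyl. The forecaster expected that the E-alkene path would have the lower barrier. The forecaster guessed a definite size for the gap between the two barriers.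

What follows is electronic energy at ωB97M-V/def2-TZVP on geometries from B3LYP-D3(BJ)/def2-SVP in the gas phase wherever nothing else is named, with each barrier counted from the reactant at its lowest located minimum. The blind forecast that the E-alkene path would have the lower barrier holds: the barrier in electronic energy above the reactant at its lowest located minimum at ωB97M-V/def2-TZVP//B3LYP-D3(BJ)/def2-SVP in the gas phase on the Z-alkene path, 17.6 kcal/mol, is higher than that on the E-alkene path, 12.3 kcal/mol. As for the size, the blind forecast of 2.5 kcal/mol for the gap by which the E-alkene path would lie below the other, both barriers taken in electronic energy above the reactant at its lowest located minimum at ωB97M-V/def2-TZVP//B3LYP-D3(BJ)/def2-SVP in the gas phase, came out 2.8 kcal/mol too small.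

How do the two paths stand in the calculation, then? The E-alkene path is favoured over the Z-alkene path, of the paths computed, and the barrier in electronic energy above the reactant at its lowest located minimum at ωB97M-V/def2-TZVP//B3LYP-D3(BJ)/def2-SVP in the gas phase of the E-alkene path lies 5.3 kcal/mol below that of the Z-alkene path.

Barrier heights alone leave the saddle points themselves open. What has to be known there is how far each breaking bond has gone, and that needs a definition. By bond order is meant the Wiberg bond order in the IAO basis, by charge the IAO charge, at B3LYP-D3(BJ)/def2-SVP. Start with the bond at the methylene end, on both paths: the share of its change in bond order that C3-N5 has made at the E-alkene transition state, 34%, is smaller than that at the Z-alkene transition state, 41%. Does C2-N4 keep pace with it on the Z-alkene path? C2-N4 and C3-N5 are about equally far along at the Z-alkene transition state. And what of the remaining features of the breaking bonds, compared across the two saddle points? The two paths are about the same in the share of its change in bond order that C2-N4 has made, the charge on C2, the charge on C3, the charge on N5 and the charge on N4, all at the transition state.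

A sceptic also asks about the end of each path, where the diene and dinitrogen stand apart. The reaction energy in electronic energy between the separate, relaxed molecules of the two sides at ωB97M-V/def2-TZVP//B3LYP-D3(BJ)/def2-SVP in the gas phase on the E-alkene path, -35.3 kcal/mol, is lower than that on the Z-alkene path, -31.6 kcal/mol.

One caution remains, for all the barriers so far rest on one method for the energies. Does the pair of barriers look different with the method that supplied the geometries? The barrier in electronic energy above the reactant at its lowest located minimum at B3LYP-D3(BJ)/def2-SVP in the gas phase on the Z-alkene path, 13.6 kcal/mol, is higher than that on the E-alkene path, 9.1 kcal/mol.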